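Which bonds have to be made and broken in `N#C[C:8]1=[C:6](c2c(F)c(F)c(F)c(F)c2F)[C@@H:2]2O[C@H:3]1[CH:4]=[CH:5]2>>N#C[C:8]#[C:6]c1c(F)c(F)c(F)c(F)c1F.o1[cH:2][cH:5][cH:4][cH:3]1`?

As drawn, from left to right, this step is a retro-Diels-Alder loss of an alkyne from a 7-oxanorbornadiene to a furan.

Two bonds break, C2-C6 and C3-C8, and no bond forms between atoms that are apart on the left side. Each of the two joins a bridgehead carbon to one end of the substituted carbon-carbon double bond.

What is the molecule on the left? It is a bicycle with an oxygen bridge. Its bridgeheads are C2 and C3, each bearing one hydrogen and each a stereocentre as drawn. Its two carbon-carbon double bonds are C8-C6 and C5-C4.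

What sits at the reacting atoms? C6 carries a pentafluorophenyl ring, and all five free positions of that ring bear fluorine. C8 carries a cyano group. C4 and C5 carry one hydrogen each.

What do C6 and C8 become? They are the two ends of the alkyne on the right, where C8-C6 rises to a triple bond.

What do C2, C3, C4 and C5 become? With the oxygen they make up the five-membered ring of the furan. C2-C5 rises to a double bond, C4-C3 rises to a double bond as well, and C5-C4 drops to a single bond.

What stands on the right side, then? There are two separate molecules, and neither C2 nor C3 is a stereocentre there.

Energies, geometries and harmonic frequencies alike come from B3LYP-D3(BJ)/def2-SVP, gas phase; a reaction energy here is the product side's energy less the reactant side's, taken between the separate, relaxed molecules of the two sides; throughout this class one molecule becomes two; free energies are for ideal gases at 298.15 K, each species at 1 atm. The electronic reaction energy of this step, 15.0 kcal/mol, becomes -1.3 kcal/mol in free energy: the correction amounts to -16.3 kcal/mol. The entropy term alone comes to -14.3 kcal/mol: two molecules move and turn freely where one did, and what was vibration is now free motion; the remaining -2.0 kcal/mol of the correction comes from zero-point energy and thermal enthalpy. Taking every class together, over 8,144 computed steps in which one molecule becomes two, none larger than 24 non-hydrogen atoms, around a median of -15.1 kcal/mol, four in five of the corrections lie from -17.1 kcal/mol to -13.3 kcal/mol; for a step whose class is not counted, that gives: electronic reaction energy less 15.1 kcal/mol, margin 2.0 kcal/mol. The margin is too narrow for some kinds of splitting, though, which take off about 18 kcal/mol. The 242 steps counted for this class have their median correction at -15.6 kcal/mol, and four in five of the corrections lie between -17.3 kcal/mol and -14.8 kcal/mol; this step's own correction lies inside that range. The class's rule gives a further step's reaction energy in free energy as its electronic reaction energy less 15.6 kcal/mol, give or take 1.7 kcal/mol, as far as that range reaches from the median; the margins told here describe the correction's spread, not the reaction energy's accuracy. For this step the count of molecules alone leads to -0.1 kcal/mol, the calculation to -1.3 kcal/mol: a gap of 1.2 kcal/mol, inside the count's margin of 2.0 kcal/mol. The class's rule on this step: 15.0 kcal/mol less 15.6 kcal/mol gives -0.6 kcal/mol, 0.7 kcal/mol from the computed -1.3 kcal/mol, inside the class's margin of 1.7 kcal/mol; here the class's rule comes nearer. With the geometries unchanged, a better level, ωB97M-V/def2-TZVP, gives this step an electronic reaction energy of +19.4 kcal/mol. In free energy that makes +3.1 kcal/mol, so the sign there depends on the level.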